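A forecaster working blind has the drawn structures and the list of bonds that change to look at, and nothing else: no energy, no length, no charge from any calculation. The step as drawn is `C[C:6](C)(/[N:1]=[C:9](/N)[N:5]=[CH2:7])[CH3:4]>>C[C:6](C)=[N:1][C:9](=[NH2+])[N:5]([CH2-:7])[CH3:4]`.

Read it like any scheme. On the left a tert-butyl group sits on N1, with C6 as its quaternary carbon and C4 as one of its methyl carbons. N1 is double-bonded to C9, C9 carries an amino group and N5, and N5 is double-bonded to the methylene carbon C7. On the right C4 sits on N5 as a methyl group. C4-N5 forms and C6-C4 breaks, so the methyl group has moved from carbon to nitrogen across N1 and C9. C6-N1 rises to a double bond, C9-N1 drops to a single bond, and C7-N5 drops to a single bond as well. The amino nitrogen is now double-bonded to C9 and carries a formal plus charge, and C7 carries a formal minus charge. A neutral molecule has become one with two opposite charges.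

The forecaster reasoned that a methyl group would migrate poorly. The forecaster argued that the carbon-carbon bond would be strong and costly to break. It reasoned that a product with separated charges would lie far above a neutral molecule. The forecaster concluded that the step would be costly. The forecaster reasoned that a strongly uphill step would push the transition state toward the product, and that the transition state would be late. The forecaster expected C4-N5 to be fairly short there, and C6-C4 should be substantially stretched and somewhat longer than C4-N5.

Now to the calculation, and to the bond that breaks. The calculation has C6-C4 at 1.54 Å at the reactant end of the path. The same pair of atoms then stands with C6-C4 at 2.48 Å at the transition state. The forecast of 2.15 Å for C6-C4 is 0.33 Å shorter than the calculated value.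

The new bond gets the same inspection. The pair that ends up bonded stands with C4-N5 at 1.46 Å at the product end of the path. On the way there it shows C4-N5 at 2.10 Å at the transition state. The forecast of 1.95 Å for C4-N5 is 0.15 Å shorter than the calculated value and counts as a hit.

How far have the bonds come by the top of the climb? By bond order is meant the Wiberg bond order in the IAO basis, by charge the IAO charge, at B3LYP-D3(BJ)/def2-SVP. The two bonds around the methyl group carry a C4-N5 bond order of 0.40 at the transition state and a C6-C4 bond order of 0.26. The three bonds along the chain carry a C7-N5 bond order of 1.59, a C6-N1 bond order of 1.46 and a C9-N1 bond order of 1.34. C4-N5 has made 40% of its change in bond order, and C6-C4 has made 74% of its change in bond order. On average the two forming and breaking bonds stand at 57% of their change in bond order. The blind forecast that the transition state would be late does not hold: the transition state is central. As for the sequence, along the path C4-N5 lags behind C6-C4. Along the path the bonds change in one stage.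

The charges on the three atoms around the moving group come next. The receiving nitrogen has -0.26 e on N5 at the reactant end of the path and -0.13 e on N5 at the transition state. The moving carbon has -0.39 e on C4 at the reactant end of the path and -0.45 e on C4 at the transition state. The carbon it leaves has 0.16 e on C6 at the reactant end of the path and 0.19 e on C6 at the transition state.

The energy is the last thing to look at. Unless something else is named, an energy here is an electronic energy at ωB97M-V/def2-TZVP on geometries from B3LYP-D3(BJ)/def2-SVP in the gas phase, and a barrier is counted from the minimum at the reactant end of the path. The two ends of the path are set apart by a 42.2 kcal/mol reaction energy in electronic energy between the minima at the two ends of the path at ωB97M-V/def2-TZVP//B3LYP-D3(BJ)/def2-SVP in the gas phase. Keeping the structures of the saddle point and of the minima on both sides as B3LYP-D3(BJ)/def2-SVP gave them, the barrier in electronic energy above the minimum at the reactant end of the path in the gas phase is 71.6 kcal/mol at B3LYP-D3(BJ)/def2-SVP, 81.9 kcal/mol at M06-2X/def2-TZVP and 84.4 kcal/mol at ωB97M-V/def2-TZVP. The blind forecast of 58.0 kcal/mol for the barrier in electronic energy above the minimum at the reactant end of the path at ωB97M-V/def2-TZVP//B3LYP-D3(BJ)/def2-SVP in the gas phase lies 26.4 kcal/mol under the calculated value.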